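The step as drawn: `CN(C)C(=O)[C:7](=[CH2:9])[CH2:1][O:2][S@@:8](C)=O>>CN(C)C(=O)[C:7]([CH2:9][S@:8](C)(=O)=[O:2])=[CH2:1]`. Groups at the reacting atoms, for my own reference: the dimethylamide group sits on C7 through its carbonyl carbon, and C7 also carries two carbons, the terminal methylene C9 by a double bond and the methylene C1 by a single bond. C1 bears O2, the oxygen that links the carbon frame to sulfur. S8 carries a methyl group and one oxo oxygen besides O2, and the reactant is drawn with a defined configuration at S8. The step drawn here, read from left to right, is a [2,3] rearrangement of an allyl sulfinate to an allyl sulfone. Two bonds carry the skeletal change: C1-O2 breaks and C9-S8 forms. Around them, C9-C7 drops to a single bond, C7-C1 rises to a double bond, and O2-S8 rises to a double bond. New in `[CH2:1]=[C:7]([CH2:9][S:8](C)(=O)=[O:2])C(=O)N(C)C`: C1 is the terminal methylene, and S8, now a sulfone sulfur, bears C9 and two oxo oxygens. In the calculation, the saddle point holds the reacting atoms in a ring of five atoms. Counted from the reactant at its lowest located minimum: electronic energies, gas phase, geometries from B3LYP-D3(BJ)/def2-SVP throughout. From B3LYP-D3(BJ)/def2-SVP to ωB97M-V/def2-TZVP this step's barrier goes from 32.1 kcal/mol to 31.8 kcal/mol: by -0.3 kcal/mol. Of its class 38 steps are computed alike: for them that move has a median of +0.7 kcal/mol, and eight of ten lie between -0.4 kcal/mol and +1.3 kcal/mol: this step lies inside that span. The class moves by +0.7 kcal/mol in the median, by less than its allowance; on a single step the median may help or not; what carries over to a next step computed alike is the barrier at B3LYP-D3(BJ)/def2-SVP plus the class's median, with an allowance of 1.1 kcal/mol, as an estimate of the barrier at ωB97M-V/def2-TZVP: in the class itself that held for eight of ten or more of the steps. Two distances for this step: 0.3 kcal/mol between its barriers at B3LYP-D3(BJ)/def2-SVP and at ωB97M-V/def2-TZVP as they stand, 1.0 kcal/mol once the median is added (32.8 kcal/mol): the latter is within the allowance; on this step the median added makes the miss larger, not smaller. This step is not among the 38 steps counted.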